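Bonds to make and break in `COC(=O)[C@H]1[C@H](OC)[C@@H:8]2[CH:1]=[CH:6][C@H:9]1[N:7]=[N:4]2>>COC(=O)[C@H]1[C@H](OC)[CH:8]=[CH:1][CH:6]=[CH:9]1.[N:4]#[N:7]`: C8-N4 and N7-C9 break, and no pair of atoms that were apart gets a new bond. Note for later: the starting molecule has a ring of six carbons, made of C8, C1, C6, C9 and two unlabelled carbons. C1 and C6 carry a double bond between them. N4 and N7 are doubly bonded to each other and link C8 to C9 across that ring, with N4 on C8 and N7 on C9. C8 and C9 each carry one hydrogen. Next to C8 sits a ring carbon bearing a methoxy group. Next to C9 sits a ring carbon bearing a methyl ester group, and these two substituted carbons are bonded to each other. On the nitrogen side, N4-N7 rises to a triple bond and the pair leaves as a separate molecule, dinitrogen. The carbon ring that remains becomes a cyclohexadiene: C8-C1 rises to a double bond, C9-C6 rises to a double bond, and C6-C1 drops to a single bond. C8 and C9 now bear no nitrogen, and each is a doubly bonded ring carbon.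

Of this reaction's class 49 reactions are computed by us and summarised on a card (the numbers of one class's reactions, counted together); each is, as drawn, a retro-Diels-Alder loss of dinitrogen from the bridged adduct of an azine and an alkene or allene; without exception they start from the adduct of 3-methyl-1,2,4,5-tetrazine, pyridazine or a 1,2,4-triazine, and a monosubstituted alkene, an (E)-1,2-disubstituted alkene, a 1,1-disubstituted or trisubstituted alkene, or a cyclopropene; they have 14 to 17 non-hydrogen atoms in all. A barrier counts from the minimum at the reactant end of the path; all energies are electronic, at ωB97M-V/def2-TZVP//B3LYP-D3(BJ)/def2-SVP in the gas phase. 11.2 kcal/mol is the card's median barrier, and 9.3 kcal/mol to 12.3 kcal/mol holds eight of ten of its barriers. The card's test on itself: each member is left out in turn and given the median of the others; the mean absolute error is 1.3 kcal/mol, and 88% of the estimates lie within two kcal/mol. The card's estimate for this reaction, made without it, comes to 11.2 kcal/mol. Calculated, this reaction's barrier is 9.5 kcal/mol. Among the card's barriers this one lies inside the span that holds eight of ten. Estimate and calculation lie 1.7 kcal/mol apart, the estimate too high; on the mean the card errs by 1.3 kcal/mol, so this miss is the larger. Of the two breaking bonds the card counts, in each reaction, the shorter and the longer; at the saddle point, in eight of ten of the card's reactions the shorter breaking bond (C8-N4 here) measures between 1.77 Å and 1.82 Å; the card's estimate is 1.80 Å, the calculated length 1.81 Å; in eight of ten of the card's reactions the longer breaking bond (N7-C9 here) measures between 1.81 Å and 1.86 Å; the card's estimate is 1.83 Å, the calculated length 1.83 Å.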